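I begin with the drawing: `C/[CH:8]=[CH:4]/[C:3](c1ccccc1)=[CH:6]\[CH3:5]>>C[CH2:8]/[CH:4]=[C:3](/c1ccccc1)[CH:6]=[CH2:5]`. C5 is a methyl carbon, and it hangs on C6. C6 is double-bonded to C3, and C3 carries the phenyl group. C3 is single-bonded to C4. C4 is double-bonded to C8, and C8 carries the other methyl group. H5 starts on C5 and ends on C8. So H5-C5 breaks and H5-C8 forms. The two sides of the arrow also move the double bonds: C5-C6 rises to a double bond, C3-C4 rises to a double bond, C6-C3 drops to a single bond, and C4-C8 drops to a single bond.

As drawn, from left to right, this step is a [1,5]-sigmatropic hydrogen shift.

How high is the climb? The forecaster reasoned that H5 would have to cross between two carbons far apart. The forecaster judged that this distance should carry the main cost. It thought that the phenyl group on C3 should perturb the barrier only slightly. The forecaster assumed that a rotation about C3-C4 would add some cost relative to the extended minimum.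

Then the end of the step. The forecaster argued that the product would lose alkyl substitution on a double bond, and that this should cost energy. It thought that the phenyl group would conjugate poorly in the reactant and would offset part of that cost. On balance the product should lie above the reactant.

Now I want numbers, so I fix the terms of the count. Unless something else is named, an energy here is an electronic energy at ωB97M-V/def2-TZVP on geometries from B3LYP-D3(BJ)/def2-SVP in the gas phase and a barrier is counted from the reactant at its lowest located minimum. I take the saddle point and commit to its height: the calculation puts the climb at a 40.4 kcal/mol barrier at ωB97M-V/def2-TZVP//B3LYP-D3(BJ)/def2-SVP in the gas phase, in electronic energy, above the reactant at its lowest located minimum. The blind forecast of 34.0 kcal/mol for the barrier in electronic energy above the reactant at its lowest located minimum at ωB97M-V/def2-TZVP//B3LYP-D3(BJ)/def2-SVP in the gas phase turned out 6.4 kcal/mol too low.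

I move the zero now, to where the path itself starts. That count gives a 39.5 kcal/mol barrier at ωB97M-V/def2-TZVP//B3LYP-D3(BJ)/def2-SVP in the gas phase, in electronic energy, above the minimum at the reactant end of the path.

Next I keep the geometries and change the method. The barrier in electronic energy above the reactant at its lowest located minimum in the gas phase, always with the saddle point and the minima on both sides as optimised at B3LYP-D3(BJ)/def2-SVP, comes to 36.9 kcal/mol at B3LYP-D3(BJ)/def2-SVP, 40.2 kcal/mol at M06-2X/6-31G(d), 35.3 kcal/mol at PBE0-D3(BJ)/def2-SVP, 40.0 kcal/mol at ωB97X-D/def2-TZVP and 40.4 kcal/mol at ωB97M-V/def2-TZVP. I hold each shift up on its own. From B3LYP-D3(BJ)/def2-SVP to M06-2X/6-31G(d)//B3LYP-D3(BJ)/def2-SVP the barrier, counted from the reactant at its lowest located minimum, rises by 3.3 kcal/mol; both barriers are in electronic energy in the gas phase. Next, from B3LYP-D3(BJ)/def2-SVP to PBE0-D3(BJ)/def2-SVP//B3LYP-D3(BJ)/def2-SVP the barrier, counted from the reactant at its lowest located minimum, falls by 1.6 kcal/mol; both barriers are in electronic energy in the gas phase. Then, from B3LYP-D3(BJ)/def2-SVP to ωB97X-D/def2-TZVP//B3LYP-D3(BJ)/def2-SVP the barrier, counted from the reactant at its lowest located minimum, rises by 3.1 kcal/mol; both barriers are in electronic energy in the gas phase.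

One last variation remains for the barrier. At B3LYP-D3(BJ)/def2-SVP, in electronic energy, a conductor-like polarizable continuum model of toluene in place of the gas phase moves the barrier, counted from the reactant at its lowest located minimum, by 0.1 kcal/mol: the two values count as about the same. Next, at B3LYP-D3(BJ)/def2-SVP, in electronic energy, the SMD (solvation model based on density) continuum model of toluene in place of the gas phase moves the barrier, counted from the reactant at its lowest located minimum, by 0.2 kcal/mol: the two values count as about the same. Then, at B3LYP-D3(BJ)/def2-SVP, in electronic energy, a conductor-like polarizable continuum model of acetonitrile in place of the gas phase moves the barrier, counted from the reactant at its lowest located minimum, by 0.2 kcal/mol: the two values count as about the same. Finally, at B3LYP-D3(BJ)/def2-SVP, in electronic energy, the SMD (solvation model based on density) continuum model of acetonitrile in place of the gas phase moves the barrier, counted from the reactant at its lowest located minimum, by 0.4 kcal/mol: the two values count as about the same.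

I end on where the step leads. The path closes on a 4.5 kcal/mol reaction energy at ωB97M-V/def2-TZVP//B3LYP-D3(BJ)/def2-SVP in the gas phase, in electronic energy, between the minima at the two ends of the path. The geometry's own method gives a 5.3 kcal/mol reaction energy at B3LYP-D3(BJ)/def2-SVP in the gas phase, in electronic energy, between the minima at the two ends of the path. The step also has a 3.0 kcal/mol reaction energy at ωB97M-V/def2-TZVP//B3LYP-D3(BJ)/def2-SVP in the gas phase, in electronic energy, between the reactant and the product, each at its lowest located minimum. The blind forecast of 3.0 kcal/mol for the reaction energy in electronic energy between the reactant and the product, each at its lowest located minimum at ωB97M-V/def2-TZVP//B3LYP-D3(BJ)/def2-SVP in the gas phase turned out exactly right, which counts as a hit.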